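Let us start with what the forecaster has in front of it: the structures, the bonds that change, the level, the medium and the question asked, and nothing at all from the calculation, neither an energy nor a distance. We put the same drawing on the board: `C[CH:5]=[N+:4]=[N-:9].C[C:6](C1CCC1)=[CH2:8]>>C[C@H:5]1[N:4]=[N:9][CH2:8][C@:6]1(C)C1CCC1`. The step drawn here, read from left to right, is a 1,3-dipolar cycloaddition of a diazo compound to an alkene. Here partner A is `C[CH:5]=[N+:4]=[N-:9]`, which bears N4, C5 and N9, and partner B is `[CH2:8]=[C:6](C)C1CCC1`, which bears C6 and C8. Let us read the drawing slowly. C5 carries a methyl group and a hydrogen. C6 carries a methyl group and a cyclobutyl group, and C8 is a methylene end. Two bonds form, C5-C6 and N9-C8. The product is a ring of five atoms.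

Now we follow the forecaster from these structures alone. The forecaster reasoned that the methyl group on C5 would help the barrier and that the two substituents on C6 would cost energy. From that balance one would expect a barrier of middling height. The forecaster reasoned that the substituents on C5 and C6 would hold those two carbons apart. N9-C8 should stay shorter because it forms at the open methylene end. The forecaster judged that one long bond and one partly formed bond would mean a central transition state.

Now we turn to the calculation, and we begin with the path itself. The path runs in one stage, and its saddle point carries a single imaginary frequency of 444i cm-1. In that mode, C5-C6 makes up 58% of the stretching of the two forming bonds in the imaginary mode, and N9-C8 makes up 42% of the stretching of the two forming bonds in the imaginary mode.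

Before any energy goes on the board, we fix a convention: energies are given in electronic energy at ωB97M-V/def2-TZVP//B3LYP-D3(BJ)/def2-SVP in the gas phase and a barrier is counted from the separated molecules, unless something else is named. The geometry method on its own yields a barrier that comes to 13.9 kcal/mol in electronic energy above the separated molecules at B3LYP-D3(BJ)/def2-SVP in the gas phase. Beside it we write a barrier that comes to 17.7 kcal/mol in electronic energy above the separated molecules at ωB97M-V/def2-TZVP//B3LYP-D3(BJ)/def2-SVP in the gas phase. The blind forecast of 19.0 kcal/mol for the barrier in electronic energy above the separated molecules at ωB97M-V/def2-TZVP//B3LYP-D3(BJ)/def2-SVP in the gas phase turned out 1.3 kcal/mol too high, which counts as a hit. For the step from end to end, the calculation has a -38.9 kcal/mol reaction energy in electronic energy between the separate, relaxed molecules of the two sides at ωB97M-V/def2-TZVP//B3LYP-D3(BJ)/def2-SVP in the gas phase.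

What does each partner pay to reach its shape at the saddle point? The electronic distortion energy of partner B at B3LYP-D3(BJ)/def2-SVP in the gas phase, 10.3 kcal/mol, is smaller than that of partner A, 19.5 kcal/mol. When the two meet, we find an electronic interaction energy of -15.8 kcal/mol between the two distorted partners at the transition state at B3LYP-D3(BJ)/def2-SVP in the gas phase.

Next come the two forming bonds. The optimised saddle point has C5-C6 at 2.29 Å at the transition state. The forecast of 2.48 Å for C5-C6 turned out 0.19 Å too long. For the other forming bond, the structure has N9-C8 at 2.24 Å. The forecast of 2.20 Å for N9-C8 turned out 0.04 Å too short, which counts as a hit. The path runs on to C5-C6 at 1.56 Å at the product end of the path and N9-C8 at 1.48 Å.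

How far along is the saddle point, then? For that we need a second convention: by bond order is meant the Wiberg bond order in the IAO basis, by charge the IAO charge, at B3LYP-D3(BJ)/def2-SVP. The bond order of C5-C6 at the transition state, 0.33, and that of N9-C8, 0.33, are about the same. Among the bonds already present we read a C5-N4 bond order of 1.27 at the transition state, a C6-C8 bond order of 1.55 and an N4-N9 bond order of 2.26. As for charge, partner A has given up 0.07 e of charge at the transition state, and partner B has taken up 0.07 e of charge at the transition state. Atom by atom, we write down -0.24 e on C5 at the reactant end of the path and -0.17 e on N9. The saddle point has -0.13 e on C5 at the transition state and -0.10 e on N9.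

Last on the board is progress. C5-C6 has made 35% of its change in bond order, and N9-C8 has made 33% of its change in bond order. At the transition state, C5-C6 and N9-C8 are about equally far along, with a synchronicity of 0.97 at the transition state. The two forming bonds have made 34% of their change in bond order on average at the transition state. The blind forecast that the transition state would be central does not hold: the transition state is early.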